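`C=C/[CH:8]=[CH:6]\[CH:9]=[CH:3]/[CH2:7]c1ccc(F)cc1>>C=C[CH2:8]/[CH:6]=[CH:9]\[CH:3]=[CH:7]\c1ccc(F)cc1`

`C=C/[CH:8]=[CH:6]\[CH:9]=[CH:3]/[CH2:7]COC>>C=C[CH2:8]/[CH:6]=[CH:9]\[CH:3]=[CH:7]\COC`

One class holds both reactions shown: taken from left to right as drawn, either one is a [1,5]-sigmatropic hydrogen shift.

The 4-fluorophenyl member and the methoxymethyl member share the same chain of seven carbon atoms, and the same atoms carry the change in each. On the left-hand side the chain is a triene: a vinyl group on C8, double bonds at C6-C8 and C3-C9, and at the end C7, a saturated carbon that holds H7. On the right-hand side C8 is the saturated carbon and holds the former H7, with the vinyl group still on it, and the other two double bonds lie at C9-C6 and C7-C3. For both members, H7-C8 forms, C7-C3 rises to a double bond and C9-C6 rises to a double bond. H7-C7 breaks, C3-C9 drops to a single bond and C6-C8 drops to a single bond. The one group that is changed stands on C7. In the 4-fluorophenyl member it is a benzene ring bonded directly to C7, with fluorine at the para position. In the methoxymethyl member it is a methylene carbon bonded to C7, and that carbon bears the oxygen of a methoxy group. On the left-hand side the group sits on C7, the atom that holds H7; on the right-hand side it sits on C7 as a substituent of the C7-C3 double bond. C7 is one of the atoms whose bonds change, and the group stands directly on it.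

Reaction energies are ranked with their signs, the more negative being the lower, and not ranked at 1.0 kcal/mol or less apart; neither the kind of energy nor the medium changes: each number is an electronic reaction energy in the gas phase; the structures of reactants and products were optimised once, at B3LYP-D3(BJ)/def2-SVP, and both levels use them; for both members the reaction energy is taken between the reactant and the product, each at its lowest located minimum, right-hand side less left-hand side. At B3LYP-D3(BJ)/def2-SVP the 4-fluorophenyl member shows a reaction energy of 0.8 kcal/mol, the methoxymethyl member one of 5.0 kcal/mol; the difference comes to 4.2 kcal/mol, and the lower value belongs to the 4-fluorophenyl member. Taken at ωB97M-V/def2-TZVP, the reaction energy is 0.5 kcal/mol in the 4-fluorophenyl member's case and 2.4 kcal/mol in the methoxymethyl member's, so that the 4-fluorophenyl member lies 1.9 kcal/mol lower. On paper, the methoxymethyl member's reaction forwards and the 4-fluorophenyl member's backwards add up to an exchange, whose energy is the methoxymethyl member's reaction energy less the 4-fluorophenyl member's. The 4-fluorophenyl member's reaction energy shifts by -0.3 kcal/mol between B3LYP-D3(BJ)/def2-SVP and ωB97M-V/def2-TZVP; the methoxymethyl member's shifts by -2.6 kcal/mol; with its sign, the difference is +4.2 kcal/mol before and +1.9 kcal/mol after the change, 2.3 kcal/mol apart. The count for this class covers 146 pairs built from 105 reactions: one reaction energy shifts by 1.9 kcal/mol and a pair's difference by 0.7 kcal/mol (median sizes); in eight pairs out of ten the difference changes by 1.6 kcal/mol at most; for the 81 pairs that can be ranked at B3LYP-D3(BJ)/def2-SVP, the ranking at ωB97M-V/def2-TZVP is the same in 57, reversed in none and too close to call in 24; this pair was itself counted. Given a further pair from this class, carry the difference at B3LYP-D3(BJ)/def2-SVP over unchanged; eight times out of ten the difference at ωB97M-V/def2-TZVP lies within 1.6 kcal/mol of that; the ranking is kept in 57 of 81 ranked pairs; the 0.7 kcal/mol of a difference compares with 1.9 kcal/mol for a reaction energy on its own: at least double; the counts compare one setting with the other and give no verdict on either level. Held against that rule, this pair's difference changes by 2.3 kcal/mol, outside the rule's 1.6 kcal/mol; the ranking is the same both times: the 4-fluorophenyl member lies lower at B3LYP-D3(BJ)/def2-SVP and at ωB97M-V/def2-TZVP.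

How often such an estimate holds was counted on some computed cases of the class; for further cases it may hold less often.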